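Step to work through: `C[N-:2][N+:6]#[C:7]c1cccc(Cl)c1.FC(F)(F)[C:9]#[N:5]>>C[n:2]1[n:6][c:7](-c2cccc(Cl)c2)[n:5][c:9]1C(F)(F)F`.

Start with the drawing. N2 carries a methyl group and the formal negative charge. Its neighbour N6 carries the formal positive charge and is triple-bonded to C7, and C7 carries the chlorophenyl ring. On the other molecule, C9 carries the trifluoromethyl group and is triple-bonded to N5. Partner A is `C[N-:2][N+:6]#[C:7]c1cccc(Cl)c1`, which bears N2, N6 and C7, and partner B is `[N:5]#[C:9]C(F)(F)F`, which bears N5 and C9. The step drawn here, read from left to right, is a 1,3-dipolar cycloaddition of a nitrile imine to a cyano group.

The product holds a five-membered ring of three nitrogens and two carbons. Two bonds form, C7-N5 and N2-C9, and the drawing shows nothing breaking. Open questions for the saddle point: how long are these two bonds there, how far have they come, and what has happened to the two drawn triple bonds? Also, which partner gives electrons, and what does it cost to bend each partner into shape?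

Bond orders are Wiberg bond orders in the IAO basis and charges are IAO charges, at B3LYP-D3(BJ)/def2-SVP. The optimised transition state has 2.38 Å for C7-N5 and 2.16 Å for N2-C9 at the transition state. For comparison, the ring at the other end of the path has C7-N5 measuring 1.37 Å at the product end of the path and N2-C9 measuring 1.36 Å.

Back at the saddle point, the forming bonds appear as C7-N5 with a bond order of 0.17 at the transition state and N2-C9 with a bond order of 0.25. The drawn triple bonds appear as C7-N6 with a bond order of 2.14 and N5-C9 with a bond order of 2.64. C7-N5 stands at 13% of its change in bond order, and N2-C9 stands at 18% of its change in bond order. The two forming bonds have made 15% of their change in bond order on average, and the saddle point is early. The path has a single stage, with a synchronicity of 0.82 at the transition state.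

Now the electrons. Partner A has given up 0.18 e of charge at the transition state, and partner B has taken up 0.18 e of charge at the transition state.

Energies next. Unless something else is named, barriers are counted from the complex of the two partners and given in free energy (harmonic, 1 M), in the gas phase, at ωB97M-V/def2-TZVP//B3LYP-D3(BJ)/def2-SVP.

On the cost of bending, the electronic distortion energy of partner B at B3LYP-D3(BJ)/def2-SVP in the gas phase, 5.6 kcal/mol, is smaller than that of partner A, 10.5 kcal/mol. Set against that cost, the calculation has an electronic interaction energy of -20.8 kcal/mol between the two distorted partners at the transition state at B3LYP-D3(BJ)/def2-SVP in the gas phase.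

How high is the step, then? The calculation arrives at an 8.5 kcal/mol barrier at ωB97M-V/def2-TZVP//B3LYP-D3(BJ)/def2-SVP in the gas phase, in free energy (harmonic, 1 M), above the complex of the two partners.

And where does the step end? It closes with a -83.4 kcal/mol reaction energy at ωB97M-V/def2-TZVP//B3LYP-D3(BJ)/def2-SVP in the gas phase, in free energy (harmonic, 1 M), between the minima at the two ends of the path.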